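The forecaster had the two drawn molecules, the list of bonds that change, the level, the medium and the question put to it. It could see which atoms are joined and which groups sit on them. It could see no number of the calculation: no energy, no length, no bond order.

The reaction as drawn is `COCC[C:1]#[CH:5].C[BH:4]C>>COCC[C:1](=[CH2:5])[B:4](C)C`. The step drawn here, read from left to right, is a hydroboration of an alkyne by a free monomeric borane, boron and hydrogen adding to one side over four centres. Partner A is `[CH:5]#[C:1]CCOC`, which bears C1 and C5, and partner B is `C[BH:4]C`, which bears B4 and H4.

Reading the drawing, C1 is the inner carbon of the triple bond and carries the chain that ends in the methoxy group, while C5 is the end carbon with its one hydrogen. Boron carries two methyl groups and H4. Three bonds are at stake: C1-B4 forms, C5-H4 forms and B4-H4 breaks, so boron lands on the inner carbon and the hydrogen on the end carbon. C1-C5 is drawn triple on the left and double on the right.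

The forecaster pictured the empty p orbital of boron engaging the triple bond and the hydrogen moving over to the other carbon as the boron-carbon bond matured. The forecaster reasoned that this sense of addition would be the less favoured one for an alkyne with a free end. It argued that positive character should settle on C1 during the attack of boron, which would send boron to C5 by preference. It thought the two methyl groups on boron would also get in the way of the chain on C1. It expected those methyl groups to make boron a weaker Lewis acid than in the parent borane. The forecaster judged the ether oxygen too remote to matter beyond a possible weak contact with boron in the complex, which could add a little to the climb. These costs should show up in the barrier above the complex. At the saddle point the forecaster expected C1-B4 to be fairly short already and B4-H4 to be stretched only mildly. It reasoned that bond-making at boron would be well on by then, while the hydrogen would have hardly started to migrate. It concluded that the transition state would be early because the hydrogen would lag and the step should release a great deal of energy.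

What does the calculation make of the geometry? It finds a saddle point with a single imaginary frequency of 253i cm-1. C5-H4 makes up 80% of the stretching of the three forming and breaking bonds in the imaginary mode, and C1-B4 makes up 19% of the stretching of the three forming and breaking bonds in the imaginary mode.

Take the boron-carbon bond that the step creates. The optimised structures have C1-B4 at 1.57 Å at the product end of the path and C1-B4 at 1.78 Å at the transition state. The forecast of 1.72 Å for C1-B4 came out 0.06 Å too short, which counts as a hit.

The bond that boron gives up comes next, with B4-H4 at 1.21 Å at the reactant end of the path and B4-H4 at 1.25 Å at the transition state. The forecast of 1.38 Å for B4-H4 came out 0.13 Å too long.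

The third distance belongs to the hydrogen and the end carbon, where the structures have C5-H4 at 1.85 Å and C5-H4 at 1.09 Å at the product end of the path.

Now the height of the climb. Unless something else is named, an energy here is an electronic energy at M06-2X/def2-TZVP on geometries from B3LYP-D3(BJ)/def2-SVP in the gas phase, and a barrier is counted from the complex of the two partners. Over the whole step the calculation arrives at a reaction energy in electronic energy between the minima at the two ends of the path at M06-2X/def2-TZVP//B3LYP-D3(BJ)/def2-SVP in the gas phase that comes to -41.1 kcal/mol. For the climb itself, keeping the structures of the saddle point and of the minima on both sides as B3LYP-D3(BJ)/def2-SVP gave them, the barrier in electronic energy above the complex of the two partners in the gas phase is 5.1 kcal/mol at B3LYP-D3(BJ)/def2-SVP, 8.2 kcal/mol at B3LYP-D3(BJ)/def2-TZVP, 1.5 kcal/mol at PBE0-D3(BJ)/def2-TZVP, 5.8 kcal/mol at ωB97M-V/def2-TZVP and 6.7 kcal/mol at M06-2X/def2-TZVP. The blind forecast of 11.0 kcal/mol for the barrier in electronic energy above the complex of the two partners at M06-2X/def2-TZVP//B3LYP-D3(BJ)/def2-SVP in the gas phase came out 4.3 kcal/mol too high.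

A solvent model is the next check. Turning to toluene first, going from the gas phase to the SMD (solvation model based on density) continuum model of toluene at B3LYP-D3(BJ)/def2-SVP, in electronic energy, moves the barrier, counted from the complex of the two partners, by 0.2 kcal/mol, which counts as about the same. With the other solvent, going from the gas phase to the SMD (solvation model based on density) continuum model of acetonitrile at B3LYP-D3(BJ)/def2-SVP, in electronic energy, moves the barrier, counted from the complex of the two partners, by 0.1 kcal/mol, which counts as about the same.

Which orbitals face each other across the two molecules? The separate partners have the HOMO of partner A at -7.0 eV at B3LYP-D3(BJ)/def2-SVP and the LUMO of partner B at -0.7 eV at B3LYP-D3(BJ)/def2-SVP. The other pairing has the HOMO of partner B at -8.3 eV at B3LYP-D3(BJ)/def2-SVP and the LUMO of partner A at 0.9 eV at B3LYP-D3(BJ)/def2-SVP. The gap from the HOMO of partner A to the LUMO of partner B at B3LYP-D3(BJ)/def2-SVP, 6.3 eV, is smaller than the gap from the HOMO of partner B to the LUMO of partner A at B3LYP-D3(BJ)/def2-SVP, 9.3 eV.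

One convention comes before the state of the bonds. Bond orders are Wiberg bond orders in the IAO basis and charges are IAO charges, at B3LYP-D3(BJ)/def2-SVP. Between the two molecules, partner A has given up 0.24 e of charge at the transition state, and partner B has taken up 0.24 e of charge at the transition state.

How far has each bond come? The three bonds that form and break show C1-B4 with a bond order of 0.53 at the transition state, C5-H4 with a bond order of 0.12 and B4-H4 with a bond order of 0.76. The carbon-carbon link shows C1-C5 with a bond order of 2.28. C1-B4 has covered 48% of the way to its product bond order, and B4-H4 has covered 21% of the way to its product bond order. C5-H4 has covered 13% of the way to its product bond order. On average the three forming and breaking bonds stand at 27% of their change in bond order. Along the path the bonds change in one stage. The blind forecast that the transition state would be early holds: the saddle point is early.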